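Which bonds are made and broken in `O=[c:8]1[o:4][n:5][c:3](-[c:9]2cccc(-c3ccc(F)cc3)c2)[o:7]1>>O=[C:8]=[O:4].Fc1ccc(-c2ccc[c:9]([N:5]=[C:3]=[O:7])c2)cc1`, what is each molecule on the two sides, and what sits at the reacting atoms? As drawn, from left to right, this step is a loss of carbon dioxide from a dioxazolone to an isocyanate (the Lossen type).

One bond has to be made, C9-N5, and three have to be broken: C9-C3, N5-O4 and C8-O7. C9 passes from C3 to N5. On the left stands one molecule, `O=[c:8]1[o:4][n:5][c:3](-[c:9]2cccc(-c3ccc(F)cc3)c2)[o:7]1`. Its five-membered ring runs from C8 through O4, N5, C3 and O7 and closes back on C8. Besides its single bonds to O4 and O7, C8 carries a doubly bonded oxygen outside the ring. N5 is doubly bonded to C3 and singly bonded to O4. C3 carries the ring's one substituent, a benzene ring attached through C9. This benzene ring bears a fluorophenyl group meta to C9, and the fluorine stands para to the link between the two benzene rings. Neither C9 nor any atom of the five-membered ring carries hydrogen.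

On the right stand two molecules, and the five ring atoms are divided between them: C8 and O4 go to one, N5, C3 and O7 to the other. Carbon dioxide, `O=[C:8]=[O:4]`, consists of C8, O4 and the oxygen that C8 carried outside the ring; C8-O4 rises to a double bond. The isocyanate `[O:7]=[C:3]=[N:5][c:9]1cccc(-c2ccc(F)cc2)c1` has the chain N5, C3, O7 on C9; C3-O7 rises to a double bond, and C3 ends with double bonds to both of its neighbours.

Only the level of the energy changes: the geometries are those of B3LYP-D3(BJ)/def2-SVP; all energies are electronic energies in the gas phase; a reaction energy is the difference between the separate, relaxed molecules of the two sides. At M06-2X/def2-TZVP this step's reaction energy is -39.6 kcal/mol; at ωB97M-V/def2-TZVP it is -38.0 kcal/mol: the reaction energy shifts by +1.6 kcal/mol. For this class (256 counted steps), the median shift is +1.6 kcal/mol and eight of ten fall between +1.4 kcal/mol and +1.9 kcal/mol; among those counted, this step lies inside that span. As to a further step of the class, the class's rule gives its reaction energy at ωB97M-V/def2-TZVP as the one at M06-2X/def2-TZVP plus 1.6 kcal/mol; the margin is 0.3 kcal/mol, that span's farthest reach from its median; that margin is on the change of level alone. Worked on this step, -39.6 kcal/mol plus 1.6 kcal/mol makes -38.0 kcal/mol: the value at ωB97M-V/def2-TZVP, to the tenth.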